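Start with what is drawn. In `CC[C:6](C)(C)[C:1]#[N:3]` the cyano group hangs on C6, a carbon that also carries two methyl groups and an ethyl group and has no hydrogen of its own. C1 is the cyano carbon, triply bonded to N3, and N3 is the free end of the group. In the product `CC[C:6](C)(C)[N+:3]#[C-:1]` the same two atoms are still joined by a triple bond, but the group has turned round: N3 now sits on C6 and bears a formal positive charge, and C1 is the free end with a formal negative charge.

So the bookkeeping is short. C6-C1 breaks and C6-N3 forms, both in the same step, and the alkyl groups on C6 are drawn the same on both sides. Nothing else in the molecule takes part, and no second molecule is there to help.

Two things are open for anyone who has to judge such a step. How high is the barrier for swinging the cyano group round on C6? And how far does that number depend on the level at which the energy is evaluated, when the structures themselves are kept?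

A word on conventions before any number: energies are given in electronic energy at B3LYP-D3(BJ)/def2-SVP in the gas phase, unless something else is named, and a barrier is counted from the minimum at the reactant end of the path. The saddle point and the two minima were optimised at B3LYP-D3(BJ)/def2-SVP, and the other levels are single points on those structures.

For the barrier, keeping the structures of the saddle point and of the minima on both sides as B3LYP-D3(BJ)/def2-SVP gave them, the barrier in electronic energy above the minimum at the reactant end of the path in the gas phase is 62.8 kcal/mol at B3LYP-D3(BJ)/def2-SVP, 63.4 kcal/mol at B3LYP/def2-SVP and 58.5 kcal/mol at ωB97M-V/def2-TZVP.

Now the shifts against the level of the geometries, one level at a time. For the level whose name lacks the dispersion term, in electronic energy in the gas phase, the change from B3LYP-D3(BJ)/def2-SVP to B3LYP/def2-SVP//B3LYP-D3(BJ)/def2-SVP moves the barrier, counted from the minimum at the reactant end of the path, by 0.6 kcal/mol, which counts as about the same. For the remaining level, in electronic energy in the gas phase, the change from B3LYP-D3(BJ)/def2-SVP to ωB97M-V/def2-TZVP//B3LYP-D3(BJ)/def2-SVP lowers the barrier, counted from the minimum at the reactant end of the path, by 4.3 kcal/mol.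

What does the turned-round product cost against the nitrile? At the geometry's own level the calculation finds a reaction energy in electronic energy between the minima at the two ends of the path at B3LYP-D3(BJ)/def2-SVP in the gas phase that comes to 17.2 kcal/mol. The single points on the same structures yield a reaction energy in electronic energy between the minima at the two ends of the path at B3LYP/def2-SVP//B3LYP-D3(BJ)/def2-SVP in the gas phase that comes to 17.5 kcal/mol. The last entry is a reaction energy in electronic energy between the minima at the two ends of the path at ωB97M-V/def2-TZVP//B3LYP-D3(BJ)/def2-SVP in the gas phase that comes to 17.7 kcal/mol.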